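On seeing `O[C@@H]1[C@H]([C@H](O)[C@H](O[C@H]1O[c:2]1c(c(O)c[c:9](F)[cH:4]1)C(CCc1ccc2ccccc2c1)=O)CO)O.[C:7](F)(F)F>>O[C@@H]1[C@@H](O)[C@@H](O[C@H](CO)[C@H]1O)O[C:2]1[C@@H:4]([C:7](F)(F)F)[C:9](F)C=C(C=1C(=O)CCc1ccc2ccccc2c1)O`, the forecaster thought of an electron-poor radical seeking an electron-rich position on the ring. The change drawn is an addition of a small carbon radical to a ring carbon of a six-membered aromatic ring. The new bond is C4-C7, between the carbon of the trifluoromethyl radical and the ring carbon C4, which carries hydrogen. C4 has C2 on one side, bearing the oxygen of the sugar ether, and C9 on the other, bearing fluorine. The ketone side chain stands on the ring carbon next to C2, and the carbon beyond it bears a hydroxyl group. In the product C4 carries hydrogen and the trifluoromethyl group, C9 is drawn as the radical carbon, and C4-C2 and C9-C4 each drop to a single bond.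

The forecaster judged the ring activated overall by its donor groups. It expected the ketone to withdraw some density and the fluorine to have only a modest effect. The forecaster assumed a strongly exothermic addition and therefore an early transition state. The forecaster reasoned that the free-energy barrier should come mainly from the translational and rotational entropy lost when two separate species join. The forecaster inferred that an early transition state should have a forming C4-C7 bond stretched well beyond its final length.

For the numbers that come now, the zero is the isolated molecules, in gas-phase free energy (1 atm, 298 K, low modes after Grimme). The neural network potential OrbMol v2 yielded both geometries and energies. The height of the step comes out as a 17.5 kcal/mol barrier. The blind guess of 10.0 kcal/mol for the barrier lies 7.5 kcal/mol under the calculated value. The step as a whole has a -5.1 kcal/mol reaction energy, between the separate, relaxed molecules of the two sides. The path was followed from one starting conformer.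

The geometry around C4 comes next. The ring bond to the fluorine-bearing carbon shows a C9-C4 separation of 1.38 Å at the start of the path, a C9-C4 distance of 1.40 Å at the saddle and a C9-C4 distance of 1.49 Å at the product end. The ring bond to the oxygen-bearing carbon shows C4-C2 of length 1.39 Å in the path's first minimum, a C4-C2 distance of 1.42 Å in the transition state and a C4-C2 distance of 1.51 Å in the path's last minimum. The new bond has C4-C7 measuring 1.54 Å at the path's product end and a C4-C7 distance of 2.20 Å at the saddle point. The guess of 2.35 Å for C4-C7 is 0.15 Å longer than the calculated value. The potential imitates ωB97M-V/def2-TZVPD. A shift fitted to DFT on like steps raised the energy of the separated reactants by four tenths of a kcal/mol.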